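The bonds in play in `CN(C)C(=O)C[CH2:4][N+:1]#[C-:6]>>CN(C)C(=O)C[CH2:4][C:6]#[N:1]` are C4-C6, which forms, and C4-N1, which breaks. That makes one bond made and one bond broken, and both have C4 at one end.

Reading the left side: the chain starts at the dimethylamide group, whose carbonyl carbon carries a methylene, and that methylene carries a second methylene, C4. C4 is bonded to N1, and N1 is triple-bonded to C6, the terminal carbon, so this is an isocyanide. As drawn, N1 carries a formal plus charge and C6 a formal minus charge. C6 has N1 as its single neighbour.

Reading the right side: C4 is bonded to C6, C6 is triple-bonded to N1, and N1 is now the terminal atom, so this is a nitrile, and the formal charges are gone. The cyano group holds the same two atoms as the isocyano group, turned end for end on the chain.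

Reactant and product are isomers: one molecule goes in and one comes out, with no partner and no hydrogen moving. A carbon-nitrogen triple bond is drawn on both sides, so I give it no word of change. What differs is which end of that unit C4 holds: nitrogen on the left, carbon on the right. Everything else stays as drawn: the carbonyl, the two methyl groups on the amide nitrogen, and the methylene between the carbonyl and C4. Neither structure has a ring.

So the question for this step is short. How high is the saddle point between these two structures?

Energies are electronic, at B3LYP-D3(BJ)/def2-SVP; the barrier is counted from the minimum at the reactant end of the path; each number in a solvent rests on single points at the gas-phase geometries and is set against the gas phase; 0.5 kcal/mol or less counts as about the same. The calculation finds for this step a barrier of 43.6 kcal/mol in the gas phase. In acetonitrile the conductor-like model raises the barrier by 0.9 kcal/mol and SMD raises it by 0.2 kcal/mol: the second counts as about the same as in the gas phase. In toluene the conductor-like model raises the barrier by 0.4 kcal/mol and SMD leaves it unchanged to the tenth of a kcal/mol: both count as about the same as in the gas phase. Between the two solvents in the conductor-like model the barrier differs by 0.5 kcal/mol, which counts as about the same. The charges are IAO charges. As drawn, C4 is the methylene carbon bonded to N1, N1 is the nitrogen of the isocyano group and C6 is its terminal carbon; C4-C6 forms and C4-N1 breaks at these atoms. At the transition state the labelled atoms bear about as much charge, signs aside, as at the reactant end of the path. In every 100 steps computed alike whose labelled atoms bear about as much charge, signs aside, at the transition state, acetonitrile in the conductor-like model lowers the barrier in 51, raises it in 16 and leaves it about the same in 33: this step belongs to the 16 with the higher barrier; in SMD acetonitrile leaves this step's barrier about the same.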